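`N#CC[N:4]=[N+:8]=[N-:7].Fc1ccccc1C[C:2]#[CH:5]`

Let me see what I have. On one side stands a chain of three nitrogens, N4, N8 and N7. N4 is one end of it: it carries a methylene group, and that methylene carries a cyano group. N7 is the other end and carries no substituent. On the other side stands a triple bond between C2 and C5. C5 is the terminal carbon, with one hydrogen on it. C2 carries a methylene group, and that methylene leads to a benzene ring with a fluorine on the ring carbon next to the point of attachment. I write the step out: `N#CC[N:4]=[N+:8]=[N-:7].Fc1ccccc1C[C:2]#[CH:5]>>N#CC[n:4]1[n:8][n:7][c:2](Cc2ccccc2F)[cH:5]1`. As drawn, from left to right, this step is a 1,3-dipolar cycloaddition of an azide to an alkyne.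

Now I read the bonds. Two bonds form: N4-C5 and N7-C2. So N4 ends up on the terminal carbon, and N7 ends up on C2, the carbon with the fluorinated side chain. The cyano side chain stays on N4. C5 and C2 stay bonded to each other, and N4, N8 and N7 stay a connected chain. The product holds a ring of five atoms.

I fix my terms now. Unless something else is named, barriers are counted from the complex of the two partners and given in electronic energy, in the gas phase, at B3LYP-D3(BJ)/def2-SVP. The bond orders are of Wiberg's kind, in the IAO basis.

I take N4-C5 and N7-C2 as my two gauges: 3% of the way along the stretch of the path in which the bonds change, the electronic energy at B3LYP-D3(BJ)/def2-SVP in the gas phase lies 16.0 kcal/mol above the complex of the two partners; N4-C5 measures 2.47 Å (bond order 0.08), N7-C2 measures 2.51 Å (0.07).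

Where does the transition state for N4-C5 and N7-C2 lie? 29% of the stretch of the path in which the bonds change lies before the transition state.

How high is the transition state that joins N4 to C5 and N7 to C2? The calculation gives a barrier of 21.1 kcal/mol above the complex of the two partners, in electronic energy at B3LYP-D3(BJ)/def2-SVP in the gas phase. Right beside it the calculation places a barrier of 24.7 kcal/mol above the complex of the two partners, in electronic energy at ωB97M-V/def2-TZVP//B3LYP-D3(BJ)/def2-SVP in the gas phase.

How far have N4-C5 and N7-C2 come at the transition state? At the transition state the two forming bonds stand, on average, at 21% of their change in bond order; under 40% counts as early and over 60% as late, so it is early; the per cent of the stretch measures something else, the place on the way.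

For N4-C5 and N7-C2, along the path the bonds change in one stage.

I read N4-C5 and N7-C2 once more: 100% of the way along the stretch of the path in which the bonds change, the electronic energy at B3LYP-D3(BJ)/def2-SVP in the gas phase lies 48.6 kcal/mol below the complex of the two partners; N4-C5 measures 1.43 Å (bond order 1.18), N7-C2 measures 1.40 Å (1.26).

The point at 100% of that stretch is not the path's end: its energy stands 19.1 kcal/mol above the minimum at the product end of the path. The calculation then gives a reaction energy of -67.7 kcal/mol between the minima at the two ends of the path, in electronic energy at B3LYP-D3(BJ)/def2-SVP in the gas phase.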